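At the transition state of the step below, which of the new carbon-nitrogen bonds is the shorter?

The step as drawn is `Nc1nc(OCc2cn(-c3nn(C[C:9]#[CH:7])c4nc(C(F)(F)F)ccc34)nn2)cc(C(F)(F)F)n1.C1CCC([N:8]=[N+:4]=[N-:3])CC1>>Nc1nc(OCc2cn(-c3nn(C[c:9]4[cH:7][n:3][n:4][n:8]4C4CCCCC4)c4nc(C(F)(F)F)ccc34)nn2)cc(C(F)(F)F)n1`. This is a cycloaddition of an azide to a terminal alkyne that gives the 1,5-triazole.

This case can be read from the structures in some detail. In the substrate, the alkyne is C7-C9: C7 is the terminal carbon and bears hydrogen, while C9 bears a methylene group. That methylene group joins the alkyne to a ring nitrogen of a fused bicyclic system, and the substrate's remaining rings, with one of the two trifluoromethyl groups, lie beyond it. In the cyclohexyl azide, N8 bears the cyclohexyl ring, N4 is the central nitrogen and N3 is the terminal one. C7-N3 and C9-N8 must form. Every connection drawn in the reactants remains: C7 is bonded to C9 on both sides of the equation, and N4 is bonded to N8 and N3 on both sides. In the product, the cyclohexyl ring on N8 and the methylene group on C9 therefore stand on neighbouring atoms of a triazole ring.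

The structures leave several questions open. How long are the forming bonds at the transition state? What is the barrier, and where does the step finish? The energies and coordinates were taken from a neural network potential, OrbMol v2. The potential was trained to match ωB97M-V/def2-TZVPD. A small network trained on related steps at the potential's target DFT level corrected both geometries and energies.

In the calculation, C7-N3 in the transition state, 2.08 Å, is shorter than C9-N8, 2.15 Å. The product ring has C7-N3 at 1.35 Å in the path's last minimum and C9-N8 measuring 1.36 Å at the product end.

Lengths are joined here by a second measure: GFN2-xTB supplied both the charges and the Wiberg bond orders. What do the forming bonds carry at the saddle point? The computed structure has a C7-N3 bond order of 0.31 at the saddle point and a C9-N8 bond order of 0.24. And the bonds drawn as multiple in the reactants? The alkyne shows a C7-C9 bond order of 2.57 at the transition state, and the azide shows an N8-N4 bond order of 1.50 with an N4-N3 bond order of 2.03. These values describe the one structure at the saddle point, and they are silent on which bond changes first.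

What remains is the energy. For the energies, barriers count from the two partners' complex, as gas-phase electronic energy. This step has a 24.8 kcal/mol barrier. It closes with a -68.2 kcal/mol reaction energy between the minima at either end. Only one starting arrangement and conformer of the partners was followed.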